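How many ways can `C=C/C=C/C(F)(F)F` and `C=CC(=O)C=C` combine, and what tells those ways apart?

Let us start with what every route shares. In the diene `FC(F)(F)/[CH:5]=[CH:4]/[CH:3]=[CH2:9]`, the four-carbon chain runs C9, C3, C4, C5, and the trifluoromethyl group stands on C5. The partner `C=CC(=O)[CH:2]=[CH2:6]` has two vinyl groups on one carbonyl carbon, and one of them reacts: C2 is the carbon joined to the carbonyl group, C6 the methylene end. The second vinyl group stays as it is in every product. On all four paths the reacting atoms form a ring of six atoms at the transition state, with the diene s-cis, and two bonds form in the same step. C3-C4 rises to a double bond, while C9-C3, C4-C5 and C2-C6 each drop to a single bond.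

The fork lies in which ends meet. In the meta paths, C9-C2 and C5-C6 form, as `FC(F)(F)/[CH:5]=[CH:4]/[CH:3]=[CH2:9].C=CC(=O)[CH:2]=[CH2:6]>>C=CC(=O)[C@@H:2]1[CH2:9][CH:3]=[CH:4][C@@H:5](C(F)(F)F)[CH2:6]1` sets out; C2 and C5 then end up joined through C6. In the ortho paths, C9-C6 and C5-C2 form, as in `FC(F)(F)/[CH:5]=[CH:4]/[CH:3]=[CH2:9].C=CC(=O)[CH:2]=[CH2:6]>>C=CC(=O)[C@@H:2]1[C@@H:5](C(F)(F)F)[CH:4]=[CH:3][CH2:9][CH2:6]1`, and the two substituted ring carbons become neighbours. Each of these pairings then goes by two names, exo and endo, which differ in the handedness drawn at C2. The four products are `C=CC(=O)[C@@H]1CC=C[C@@H](C(F)(F)F)C1` for exo meta, `C=CC(=O)[C@H]1CCC=C[C@@H]1C(F)(F)F` for exo ortho, `C=CC(=O)[C@H]1CC=C[C@@H](C(F)(F)F)C1` for endo meta and `C=CC(=O)[C@@H]1CCC=C[C@@H]1C(F)(F)F` for endo ortho.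

That leaves three open questions. How far has each new bond come at each transition state? How high is each barrier? Can any one path be singled out?

One term needs defining before we follow the paths: by bond order is meant the Wiberg bond order in the IAO basis, by charge the IAO charge, at B3LYP-D3(BJ)/def2-SVP. Begin with the exo meta path, where C9-C2 has covered 26% of the way to its product bond order at the transition state of the exo meta path, and C5-C6 has covered 42% of the way to its product bond order. Now for the heights. Unless something else is named, an energy here is an electronic energy at ωB97M-V/def2-TZVP on geometries from B3LYP-D3(BJ)/def2-SVP in the gas phase, and a barrier is counted from the separated molecules. This saddle point comes with a barrier of 15.7 kcal/mol in electronic energy above the separated molecules at ωB97M-V/def2-TZVP//B3LYP-D3(BJ)/def2-SVP in the gas phase on the exo meta path.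

Take the exo ortho path next, with its other pairing of atoms. Here C9-C6 has covered 47% of the way to its product bond order at the transition state of the exo ortho path, and C5-C2 has covered 24% of the way to its product bond order. The calculation arrives at a barrier of 16.3 kcal/mol in electronic energy above the separated molecules at ωB97M-V/def2-TZVP//B3LYP-D3(BJ)/def2-SVP in the gas phase on the exo ortho path.

Turn to the endo meta path, where C9-C2 has covered 25% of the way to its product bond order at the transition state of the endo meta path, and C5-C6 has covered 44% of the way to its product bond order. Its transition state shows a barrier of 14.7 kcal/mol in electronic energy above the separated molecules at ωB97M-V/def2-TZVP//B3LYP-D3(BJ)/def2-SVP in the gas phase on the endo meta path.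

The endo ortho path remains. There C9-C6 has covered 47% of the way to its product bond order at the transition state of the endo ortho path, and C5-C2 has covered 22% of the way to its product bond order. The optimised structure has a barrier of 14.3 kcal/mol in electronic energy above the separated molecules at ωB97M-V/def2-TZVP//B3LYP-D3(BJ)/def2-SVP in the gas phase on the endo ortho path.

Now put the four heights beside one another. Across the whole set, the paths cover a range of 2.0 kcal/mol between the lowest and the highest value of the barrier in electronic energy above the separated molecules at ωB97M-V/def2-TZVP//B3LYP-D3(BJ)/def2-SVP in the gas phase in the series. Take the two endo paths first. The barrier in electronic energy above the separated molecules at ωB97M-V/def2-TZVP//B3LYP-D3(BJ)/def2-SVP in the gas phase of the endo ortho path and that of the endo meta path lie 0.4 kcal/mol apart, which counts as about the same. The endo ortho path and the endo meta path lie too close to name a winner.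

What about the pairs that share their bonds? For the meta pair, the barrier in electronic energy above the separated molecules at ωB97M-V/def2-TZVP//B3LYP-D3(BJ)/def2-SVP in the gas phase on the endo meta path, 14.7 kcal/mol, and that on the exo meta path, 15.7 kcal/mol, are about the same. For the ortho pair, the barrier in electronic energy above the separated molecules at ωB97M-V/def2-TZVP//B3LYP-D3(BJ)/def2-SVP in the gas phase on the endo ortho path, 14.3 kcal/mol, is lower than that on the exo ortho path, 16.3 kcal/mol. Across the fork, the barrier in electronic energy above the separated molecules at ωB97M-V/def2-TZVP//B3LYP-D3(BJ)/def2-SVP in the gas phase on the endo ortho path, 14.3 kcal/mol, is lower than that on the exo meta path, 15.7 kcal/mol.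

What sets the transition states apart? Go back to the two new bonds and recall the two carbons of the reacting vinyl group: C6 is the methylene end, and C2 carries the carbonyl group. For the meta paths, C5-C6 is further along than C9-C2 at the transition state of the exo meta path, and C5-C6 is further along than C9-C2 at the transition state of the endo meta path. For the ortho paths, C9-C6 is further along than C5-C2 at the transition state of the exo ortho path, and at the transition state of the endo ortho path, C5-C2 is less advanced than C9-C6.

Where do these saddle points stand on the way from reactants to products? The transition state is early in all four paths.

C5 carries the trifluoromethyl group and gains a new bond on every path, which makes its charge worth a look. The meta paths show -0.16 e on C5 at the transition state of the exo meta path and -0.17 e on C5 at the transition state of the endo meta path. The ortho paths show -0.19 e on C5 at the transition state of the exo ortho path and -0.19 e on C5 at the transition state of the endo ortho path.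

Last come the products themselves: in rising order of the reaction energy in electronic energy between the separate, relaxed molecules of the two sides at ωB97M-V/def2-TZVP//B3LYP-D3(BJ)/def2-SVP in the gas phase: the exo meta path, -48.8 kcal/mol, and the endo meta path, -48.7 kcal/mol, and the exo ortho path, -48.3 kcal/mol, about the same; the endo ortho path, -45.6 kcal/mol.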